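`Clc1ccc([C@H:8]2[CH:1]=[CH:6][O:7]2)cc1`

Start with the drawing: a para-chlorophenyl group sits on C8, the one saturated carbon of the ring, and a single hydrogen sits on that same atom. C1 and C6 carry one hydrogen each and no other group, and O7 carries nothing beyond its two ring bonds.

The step as drawn: `Clc1ccc([C@H:8]2[CH:1]=[CH:6][O:7]2)cc1>>Clc1ccc(/[CH:8]=[CH:1]\[CH:6]=[O:7])cc1`.

As drawn, from left to right, this step is a four-electron ring opening of a 2H-oxete.

The reactant is a neutral four-membered ring made of C8, C1, C6 and O7, with its one double bond between C6 and C1. O7 links C6 to C8, so the ring oxygen stands between an alkene carbon and the carbon that carries the aryl group. C8 has four different neighbours, namely hydrogen, the benzene ring, O7 and C1, and the drawing gives it a defined configuration. The chlorine stands para to the benzene carbon bound to C8, and the benzene ring has no part in the bond changes as drawn.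

One molecule goes in and one comes out, with the same atoms, and every hydrogen stays on its carbon. O7-C8 breaks, and this opens the ring. C6-C1 drops to a single bond. C1-C8 rises to a double bond, and O7-C6 rises to a double bond. Every change apart from the break falls on a pair of atoms that is already bonded in the reactant.

What is new in the product is an open chain: an aldehyde at C6, with O7 as its carbonyl oxygen, and an alkene at C1 and C8 that has the aryl group and C6 cis to each other. The stereocentre at C8 is gone.

Counted from the reactant at its lowest located minimum: electronic energies, gas phase, geometries from B3LYP-D3(BJ)/def2-SVP throughout. This step's barrier is 23.6 kcal/mol at B3LYP-D3(BJ)/def2-SVP and 21.7 kcal/mol at B3LYP-D3(BJ)/def2-TZVP: it moves by -1.9 kcal/mol. That move has a median of -1.8 kcal/mol in its class (206 steps computed alike) and runs from -2.4 kcal/mol to -1.3 kcal/mol in eight of ten: this step lies inside that span. The barrier at B3LYP-D3(BJ)/def2-SVP with the class's median added came within 0.6 kcal/mol of the barrier at B3LYP-D3(BJ)/def2-TZVP in eight of ten or more of these steps: allow for as much on a next step of the class. This step's own sum, 21.8 kcal/mol, misses its barrier at B3LYP-D3(BJ)/def2-TZVP by 0.1 kcal/mol: within the allowance; without the median added the miss is 1.9 kcal/mol; this step is one of the 206 steps counted.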